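What can be read off the drawing before any number is asked for? The reactant `F[c:7]1cc[c:3]([O:2][CH2:9][CH:5]=[CH2:8])[cH:11][cH:1]1` is a benzene ring that carries an ether oxygen, O2, on C3 and a fluorine on C7, the ring carbon opposite C3. O2 holds an allyl chain, with the methylene C9 on the oxygen, then C5, then the terminal methylene C8. Next to C3 in the ring stands C11, which bears a hydrogen, and next to that C1, which is joined to C7. The product `F[C:7]1=[CH:1][C@@H:11]([CH2:8][CH:5]=[CH2:9])[C:3](=[O:2])C=C1` has the chain on C11, attached through C8, and a carbonyl group at C3.

Which bonds must change? C11-C8 forms and O2-C9 breaks. C3-O2 rises to a double bond, and so does C9-C5, while C5-C8 drops to a single bond. The reacting atoms O2, C9, C5, C8, C11 and C3 make a ring of six atoms at the transition state, and on the path followed here its shape is a boat.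

What would one expect from the structures alone? The forecaster reasoned that the boat arrangement should cost overlap in the developing bond, and that a ring giving up its cyclic conjugation should demand a high climb. It thought that the oxygen lone pairs would support the positive character growing on the allyl fragment (probably a mistake, since O2 is leaving that fragment and its lone pairs conjugate with the ring instead), so that the ether bond should give way while the ring still resists the new carbon-carbon bond. The forecaster argued that making C11 tetrahedral should push the transition state toward the product side. It expected a single transition state with no intermediate.

What has to be fixed before any number can be weighed? Two conventions: energies are given in electronic energy at B3LYP-D3(BJ)/def2-SVP in the gas phase, unless something else is named, and a barrier is counted from the minimum at the reactant end of the path, and charges are IAO charges and bond orders are Wiberg bond orders in the IAO basis.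

Where do the atoms stand at the start of the stretch? The two things to look at are the gap between C11 and C8 and the ether bond, and the calculation gives that at 2% of the stretch of the path in which the bonds change the electronic energy at B3LYP-D3(BJ)/def2-SVP in the gas phase is 15.2 kcal/mol above the minimum at the reactant end of the path, with C11-C8 at 2.70 Å (bond order 0.03), O2-C9 at 1.53 Å (0.86).

Where along the stretch is the top? According to the calculation, the transition state lies at 55% of the stretch of the path in which the bonds change. On the position: the blind forecast that the transition state would be late does not hold: judged by how far the bond changes have come, the transition state is central.

How high is that top? The calculation gives a barrier of 37.4 kcal/mol in electronic energy above the minimum at the reactant end of the path at B3LYP-D3(BJ)/def2-SVP in the gas phase. On the same geometries the second method gives a barrier of 44.7 kcal/mol in electronic energy above the minimum at the reactant end of the path at ωB97M-V/def2-TZVP//B3LYP-D3(BJ)/def2-SVP in the gas phase. On the height: the blind forecast of 42.0 kcal/mol for the barrier in electronic energy above the minimum at the reactant end of the path at B3LYP-D3(BJ)/def2-SVP in the gas phase came out 4.6 kcal/mol too high.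

Do the two sigma bonds keep pace? The calculation gives that O2-C9 reaches half of its change at 36% of the stretch of the path in which the bonds change, whereas C11-C8 reaches half of its change at 65% of that stretch. On the sequence: the blind forecast that O2-C9 would change before C11-C8 along the path holds: along the path C11-C8 lags behind O2-C9.

Is there any pause on the way? On the shape of the path: the forecast that the path would run in one stage holds: along the path the bonds change in one stage.

What remains to be checked is the far end, where the same two distances are worth a look again: at 99% of the stretch of the path in which the bonds change the electronic energy at B3LYP-D3(BJ)/def2-SVP in the gas phase is 23.5 kcal/mol above the minimum at the reactant end of the path, with C11-C8 at 1.67 Å (bond order 0.87), O2-C9 at 2.58 Å (0.02).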